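Study notes on one saddle point, and on how many numbers can be called its barrier. The drawing comes first: `COc1ccc([C:6]#[N+:5][CH2-:9])cc1.C[Se][CH:4]=[CH2:8]>>COc1ccc([C:6]2=[N:5][CH2:9][C@H:4]([Se]C)[CH2:8]2)cc1`. C6 carries a benzene ring with a methoxy group para to it. N5 stands between C6 and C9, a bare methylene end; N5 bears the formal positive charge and C9 the formal negative one. In the other partner, C4 carries the methylseleno group and C8 is a bare methylene end. The new bonds are C6-C8 and C9-C4, C6-N5 drops from a triple to a double bond, and C8-C4 drops to a single bond. The product holds a five-membered ring. As drawn, from left to right, this step is a 1,3-dipolar cycloaddition of a nitrile ylide to an alkene.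

What is open: how high is the barrier, which kind of energy goes with that number, and where does the count start? The convention for these notes: the level is ωB97M-V/def2-TZVP//B3LYP-D3(BJ)/def2-SVP in the gas phase and the energies are given in electronic energy, unless something else is named; a barrier is counted from the separated molecules. For the saddle point, the calculation has a 7.1 kcal/mol barrier in electronic energy above the separated molecules at ωB97M-V/def2-TZVP//B3LYP-D3(BJ)/def2-SVP in the gas phase.

Now up the ladder of energy kinds, one rung at a time. The next rung carries a 7.9 kcal/mol barrier in electronic energy with zero-point energy above the separated molecules at ωB97M-V/def2-TZVP//B3LYP-D3(BJ)/def2-SVP in the gas phase.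

The enthalpy of activation is the difference in enthalpy between the saddle point and the starting molecules, the heat taken up at constant pressure in reaching the saddle point. For this step the figure is a 7.7 kcal/mol barrier in enthalpy above the separated molecules at ωB97M-V/def2-TZVP//B3LYP-D3(BJ)/def2-SVP in the gas phase.

The rung above it holds a 19.7 kcal/mol barrier in free energy (harmonic, 1 atm) above the separated molecules at ωB97M-V/def2-TZVP//B3LYP-D3(BJ)/def2-SVP in the gas phase. A different handling of the soft vibrations brings a 21.2 kcal/mol barrier in free energy (low modes after Grimme, 1 atm) above the separated molecules at ωB97M-V/def2-TZVP//B3LYP-D3(BJ)/def2-SVP in the gas phase. With the other standard state come a 17.8 kcal/mol barrier in free energy (harmonic, 1 M) above the separated molecules at ωB97M-V/def2-TZVP//B3LYP-D3(BJ)/def2-SVP in the gas phase and a 19.3 kcal/mol barrier in free energy (low modes after Grimme, 1 M) above the separated molecules at ωB97M-V/def2-TZVP//B3LYP-D3(BJ)/def2-SVP in the gas phase.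

Next question: where does the count begin? The same saddle point has a second starting point. From there, the step has a 12.6 kcal/mol barrier in electronic energy above the complex of the two partners at ωB97M-V/def2-TZVP//B3LYP-D3(BJ)/def2-SVP in the gas phase. The same start carries a 14.2 kcal/mol barrier in free energy (harmonic, 1 atm) above the complex of the two partners at ωB97M-V/def2-TZVP//B3LYP-D3(BJ)/def2-SVP in the gas phase. Counted from the complex of the two partners the barrier in electronic energy at B3LYP-D3(BJ)/def2-SVP in the gas phase is 7.2 kcal/mol higher than counted from the separated molecules. The depth of the complex is no sharp number here: in a double-zeta basis close partners borrow each other's basis functions, and that lowers both the complex and the transition state by a few kcal/mol against the separated molecules.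

Where does the path end? It ends at `COc1ccc(C2=NC[C@H]([Se]C)C2)cc1`, with a reaction energy in electronic energy between the minima at the two ends of the path at ωB97M-V/def2-TZVP//B3LYP-D3(BJ)/def2-SVP in the gas phase that comes to -72.6 kcal/mol. Beside it stands a reaction energy in electronic energy between the minima at the two ends of the path at B3LYP-D3(BJ)/def2-SVP in the gas phase that comes to -65.0 kcal/mol.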